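Groups at the reacting atoms, read off the drawing: the alkene `O=C(c1ccco1)[CH:1]=[CH2:5]` has a ketone carbonyl on C1, the carbonyl carbon also carries a furan ring, and C5 is a methylene end; the sulfine `[CH2:7]=[S+:9][O-:2]` has a methylene end at C7, a formal positive charge on S9 and a formal negative charge on O2. The product side is one molecule, `O=C(c1ccco1)[C@@H:1]1[CH2:7][S:9][O:2][CH2:5]1`. As drawn, from left to right, this step is a 1,3-dipolar cycloaddition of a sulfine (a thiocarbonyl oxide) to an alkene.

Two bonds form from left to right. C7-C1 is a new bond, joining the methylene end of the sulfine to the alkene carbon that bears the carbonyl. O2-C5 is the other new bond, joining the negatively charged oxygen to the methylene end of the alkene. The five atoms C1, C7, S9, O2 and C5 make up a five-membered ring, with S9 and O2 adjacent in it. C7-S9 drops to a single bond. C1-C5 drops to a single bond as well. No pair of atoms bonded on the left comes apart on the right, so nothing breaks as drawn. The formal charges on S9 and O2 are gone in the product. C1 is a stereocentre on the product side, drawn with one defined configuration, and the ketone with its furan ring is a substituent of the new ring at that atom.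

A single level serves throughout, B3LYP-D3(BJ)/def2-SVP in the gas phase, for geometries and harmonic frequencies too; each reaction energy is the difference between the separate, relaxed molecules of the two sides: what the product side has, less what the reactant side has; in this class two molecules become one. This step's reaction energy: -43.9 kcal/mol in electronic energy, -38.8 kcal/mol with zero-point energy; the correction is +5.1 kcal/mol. The correction is a change in zero-point energy, the energy that every vibration keeps even at absolute zero: one molecule made from two has more vibrations than the two had together. For the 22,029 computed steps of whatever class in which two molecules become one, the largest with 28 non-hydrogen atoms, the middle one of the corrections is +4.5 kcal/mol; four in five stay between +3.4 kcal/mol and +5.6 kcal/mol; so a step of no known class is estimated by its electronic reaction energy plus 4.5 kcal/mol, with 1.1 kcal/mol as the margin. That count is mostly of cycloadditions, though, and a whole class of any kind can lie outside its margin. Within the class, over 512 counted steps, the correction has its median at +4.7 kcal/mol; +4.3 kcal/mol to +5.1 kcal/mol holds four of five; this step lies at the upper end of that range. Knowing the class sharpens the estimate: add 4.7 kcal/mol to the electronic reaction energy of a further step to reach the one with zero-point energy, margin 0.4 kcal/mol, that range's farthest reach from its median; the two margins come from how far the corrections scatter; the error of the level itself is in neither. For this step the coarser estimate is -39.4 kcal/mol, the computed value -38.8 kcal/mol: 0.6 kcal/mol away, inside the coarser rule's margin of 1.1 kcal/mol. The class's rule yields -43.9 kcal/mol plus 4.7 kcal/mol, that is -39.2 kcal/mol, and leaves 0.4 kcal/mol to the computed -38.8 kcal/mol: inside the class's margin of 0.4 kcal/mol; of the two the class's rule lands nearer. Oxidised sulfur needs a larger basis than def2-SVP. This step's electronic reaction energy is better taken from ωB97M-V/def2-TZVP, which on the same geometries gives -35.1 kcal/mol.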